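`O=[C:3]=[C:7](C1CCCC1)/[CH:9]=[CH:2]\[CH:4]=[CH2:1]`

The question is how high the barrier of this step comes out at each level of theory, and how far those values lie from the value at the level of the geometry.

Start with the reactant as drawn. C3 is the ketene carbon: it carries the oxygen by a double bond and is doubly bonded to C7. C7 bears the cyclopentyl group and also the chain that runs on through C9, C2 and C4 to C1. C9 and C2 are joined by a double bond, C4 and C1 by another, and C1 is a methylene end. The cyclopentyl group therefore stands directly next to C3, on C7, while C1 carries hydrogens alone.

The reaction as drawn is `O=[C:3]=[C:7](C1CCCC1)/[CH:9]=[CH:2]\[CH:4]=[CH2:1]>>O=[C:3]1[CH2:1][CH:4]=[CH:2][CH:9]=[C:7]1C1CCCC1`.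

As drawn, from left to right, this step is a six-electron ring closure of a dienylketene to a cyclohexa-2,4-dienone.

The new bond is C3-C1, and it closes a six-membered ring of C3, C7, C9, C2, C4 and C1. C3-C7, C9-C2 and C4-C1 each drop to a single bond, while C7-C9 and C2-C4 each rise to a double bond. The oxygen stays doubly bonded to C3.

The saddle point and the minima on both sides were optimised at B3LYP-D3(BJ)/def2-SVP, and every other level here is a single point on those structures. How high is the barrier at the level of the geometry? What do the two single points give? How far does each lie from the geometry's own level?

What follows is electronic energy at B3LYP-D3(BJ)/def2-SVP in the gas phase wherever nothing else is named, with each barrier counted from the reactant at its lowest located minimum. For this step the calculation finds a barrier in electronic energy above the reactant at its lowest located minimum at B3LYP-D3(BJ)/def2-SVP in the gas phase that comes to 10.6 kcal/mol. The first single point, with the same basis set, comes out with a barrier in electronic energy above the reactant at its lowest located minimum at B3LYP/def2-SVP//B3LYP-D3(BJ)/def2-SVP in the gas phase that comes to 11.2 kcal/mol. The second single point yields a barrier in electronic energy above the reactant at its lowest located minimum at ωB97M-V/def2-TZVP//B3LYP-D3(BJ)/def2-SVP in the gas phase that comes to 13.4 kcal/mol.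

Now the step as a whole, from reactant to product. The optimised structures carry a reaction energy of -29.5 kcal/mol in electronic energy between the separate, relaxed molecules of the two sides at B3LYP-D3(BJ)/def2-SVP in the gas phase. The first single point assigns the step a reaction energy of -29.2 kcal/mol in electronic energy between the separate, relaxed molecules of the two sides at B3LYP/def2-SVP//B3LYP-D3(BJ)/def2-SVP in the gas phase. The second single point assigns it a reaction energy of -29.8 kcal/mol in electronic energy between the separate, relaxed molecules of the two sides at ωB97M-V/def2-TZVP//B3LYP-D3(BJ)/def2-SVP in the gas phase.

What separates the barriers, level by level? At B3LYP-D3(BJ)/def2-SVP, in electronic energy, the D3(BJ) dispersion term moves the barrier, counted from the reactant at its lowest located minimum, by 0.6 kcal/mol, which counts as about the same. Turning to the second single point, set against B3LYP-D3(BJ)/def2-SVP, ωB97M-V/def2-TZVP//B3LYP-D3(BJ)/def2-SVP raises the barrier, counted from the reactant at its lowest located minimum, by 2.8 kcal/mol, both in electronic energy in the gas phase.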